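Question: for the rearrangement `OC[C:3]([O:9][CH2:5][CH:2]=[CH2:4])=[CH2:8]>>OC[C:3](=[O:9])[CH2:8][CH2:4][CH:2]=[CH2:5]`, how high is the barrier at each of three levels of theory, and by how much do the other two differ from the level at which the geometries were found?

Answer. The bonds change within a ring of six reacting atoms at the saddle point: C3, O9, C5, C2, C4 and C8, arranged as a chair. In the reactant `OC[C:3]([O:9][CH2:5][CH:2]=[CH2:4])=[CH2:8]` the oxygen O9 links the carbon C3 to the methylene carbon C5. C3 carries a double bond to the methylene end C8 and also the hydroxymethyl group, which stays outside the ring. C5 is joined to C2, and C2 is doubly bonded to the methylene end C4.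

Reading the product `OC[C:3](=[O:9])[CH2:8][CH2:4][CH:2]=[CH2:5]` against this gives six changes. C8-C4 forms. O9-C5 breaks. C3-O9 rises to a double bond, giving the ketone, and C5-C2 rises to a double bond, giving the new alkene end. C8-C3 drops to a single bond, and C2-C4 drops to a single bond. One bond forms and one breaks, all in the same step.

The saddle point and the minima on both sides were optimised at B3LYP-D3(BJ)/def2-SVP; the two other levels are single points on those geometries. What does each level give for the barrier? What does each give for the reaction energy? How large is each shift against the level of the geometries?

As a convention, energies are given in electronic energy at B3LYP-D3(BJ)/def2-SVP in the gas phase, unless something else is named, and a barrier is counted from the reactant at its lowest located minimum.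

For the barriers, on the geometries optimised at B3LYP-D3(BJ)/def2-SVP, the saddle point's and those of the minima on both sides, the barrier in electronic energy above the reactant at its lowest located minimum in the gas phase comes to 24.0 kcal/mol at B3LYP-D3(BJ)/def2-SVP, 29.6 kcal/mol at M06-2X/6-31G(d) and 26.7 kcal/mol at PBE0-D3(BJ)/def2-TZVP.

Next the reaction energies, in the same order of levels. The geometry's own level yields a reaction energy in electronic energy between the separate, relaxed molecules of the two sides at B3LYP-D3(BJ)/def2-SVP in the gas phase that comes to -22.6 kcal/mol. The second calculation has a reaction energy in electronic energy between the separate, relaxed molecules of the two sides at M06-2X/6-31G(d)//B3LYP-D3(BJ)/def2-SVP in the gas phase that comes to -21.5 kcal/mol. The third has a reaction energy in electronic energy between the separate, relaxed molecules of the two sides at PBE0-D3(BJ)/def2-TZVP//B3LYP-D3(BJ)/def2-SVP in the gas phase that comes to -23.4 kcal/mol.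

Then the shifts of the barrier. Set against B3LYP-D3(BJ)/def2-SVP, M06-2X/6-31G(d)//B3LYP-D3(BJ)/def2-SVP raises the barrier, counted from the reactant at its lowest located minimum, by 5.6 kcal/mol, both in electronic energy in the gas phase. Set against B3LYP-D3(BJ)/def2-SVP, PBE0-D3(BJ)/def2-TZVP//B3LYP-D3(BJ)/def2-SVP raises the barrier, counted from the reactant at its lowest located minimum, by 2.7 kcal/mol, both in electronic energy in the gas phase.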